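How high is the barrier for this step at palladium? Before any number, I want to read the drawing carefully.

`[Pd:2]([C@@H:4]([CH2:1]c1cc(cc(c1O)O)/C=C/C(OCCc1ccccc1)=O)C(OC)=O)([Br:3])<-[P:6](c1c(-c2ccccc2)cccc1)(C(C)(C)C)C(C)(C)C>>[PdH:2]<-1([Br:3])(<-[P:6](C(C)(C)C)(C(C)(C)C)c2ccccc2-c2ccccc2)<-[CH:4](=[CH:1]1c1c(c(cc(c1)/C=C/C(=O)OCCc1ccccc1)O)O)C(OC)=O`

The step is a beta-hydride elimination at palladium. On the left, the metal holds a short carbon chain through C4, which also carries a methyl ester and a stereocentre marking. Its neighbour C1 carries H1 and a benzene ring, and that ring bears a pair of hydroxy groups on adjacent carbons plus an unsaturated side chain ending in a phenylethyl ester. The source of energies and geometries is a neural network potential, OrbMol v2. Now the metal itself, the part I care about in these notes. In the starting complex Pd2 holds a biphenylyl di-tert-butylphosphine and bromide. An arrow in the drawing shows a ligand atom that lends electrons to the metal, and neighbouring carbons with arrows are held side-on as one unit. On the right, the same ring, the same methyl ester and the same side chain all reappear, and the biphenylyl group stays on P6 with its pair of tert-butyl groups. As drawn, Pd2-H1 forms, and C1-H1 breaks; C1 joins Pd2 as part of the bound alkene.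

The drawing leaves some things open, so here are my questions. Does the metal already touch anything beyond the drawn bonds at the start? Though it is not drawn, at the start H1 and C1 are already held by Pd2, an agostic contact. Which atoms face each other across Pd2, and does anything reshuffle? On Pd2, C4 lies opposite P6 at the start and the former H1 opposite Br3 at the end; forms with the ligands rearranged were left out. How do the ester and the ring sit on the new alkene? At the end the two groups on the bound alkene stand on opposite sides of the double bond.

Now the shape at the three points, beginning with the travelling hydrogen. C1-H1 runs from 1.18 Å before the step to 1.66 Å at the transition state, and Pd2-H1 moves from 1.54 Å at the saddle to 1.52 Å after the step. Next comes the carbon frame. Pd2-C1 is 2.33 Å before the step and 2.28 Å in the transition state, and at the transition state Pd2-C4 reads 2.16 Å; it is 2.04 Å before the step and 2.34 Å after the step. C4-C1 comes to 1.40 Å at the saddle point, against 1.48 Å before the step and 1.36 Å after the step. Then I check the remaining ligands on the metal. Pd2-P6 is 2.41 Å before the step, 2.33 Å at the transition state and 2.28 Å after the step, and Pd2-Br3 is 2.47 Å before the step, 2.52 Å at the saddle and 2.56 Å after the step.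

Time for the energies, and first a note on where they come from. OrbMol v2 imitates ωB97M-V/def2-TZVPD; a small network taught at that level on similar steps corrected the electronic energies. Zero-point energy is missing from the electronic energies, while a hydrogen moves in this step. Barriers count from the first minimum, in gas-phase electronic energy. The answer to my opening question is a 4.4 kcal/mol barrier. One initial conformer lies behind the barrier. Counted from the start, the final form is 2.2 kcal/mol higher. One barrier of the step, forward or back, lies near the method's error.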